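Look at what sits on the reacting atoms in the reaction as drawn: `[CH2:3]=[NH+:2][CH2-:7].C[C:1]#[C:4]c1c(F)c(F)c(F)c(F)c1F>>C[C:1]1=[C:4](c2c(F)c(F)c(F)c(F)c2F)[CH2:7][NH:2][CH2:3]1`. In the alkyne, C1 carries a methyl group and C4 carries a pentafluorophenyl ring, a benzene ring with fluorine on each of its five free positions. What about the other partner? It is a chain of three heavy atoms, C3, N2 and C7, and both of its ends are methylene carbons, each with two hydrogens. N2 carries one hydrogen and the positive formal charge, and C7 carries the negative formal charge. C3 is joined to N2 by a double bond, and N2-C7 is drawn as a single bond. As drawn, from left to right, this step is a 1,3-dipolar cycloaddition of an azomethine ylide to an alkyne.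

Which bonds have to change? Two new carbon-carbon bonds form. C3-C1 joins one methylene end of the ylide to the alkyne carbon with the methyl group, and C7-C4 joins the other methylene end to the alkyne carbon with the fluorinated ring. C3-N2 drops to a single bond. C1-C4, a triple bond in the alkyne, becomes a double bond. And what is new in the product? It has a ring of five atoms, closed by those two new bonds, and N2 is now a neutral ring nitrogen that keeps its hydrogen. C1 now bears the methyl group and C3, while C4 bears the fluorinated ring and C7.

Counted from the complex of the two partners: electronic energies, gas phase, geometries from B3LYP-D3(BJ)/def2-SVP throughout. The barrier of this step: 4.9 kcal/mol at B3LYP/def2-SVP; 3.1 kcal/mol at B3LYP-D3(BJ)/def2-SVP; the move, -1.8 kcal/mol. Among the 37 steps of its class computed alike the median move is -2.3 kcal/mol; between -3.1 kcal/mol and -1.0 kcal/mol lie eight of ten: this step lies inside that span. For a next step computed alike, put the B3LYP-D3(BJ)/def2-SVP barrier at the B3LYP/def2-SVP barrier plus the class's median, allowance 1.3 kcal/mol: in eight of ten cases or more a counted step stayed within the allowance. This step's own two misses: 1.8 kcal/mol with nothing added, 0.5 kcal/mol with the median added (2.6 kcal/mol against 3.1 kcal/mol); the second is within the allowance. None of the 37 steps counted is this step.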